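The reaction `CO[C@@H:4]1[CH:6]=[C:8](Cc2ccccc2)[C:2]1=O>>CO/[CH:4]=[CH:6]\[C:8](Cc1ccccc1)=[C:2]=O` starts from a four-membered ring of carbon atoms, and each ring position carries something different. C2 is the carbonyl carbon. C4, next to it, bears the methoxy group and a hydrogen, and it is the one stereocentre of the ring. C6 bears a single hydrogen and is joined by the ring double bond to C8. C8 bears the benzyl group and is bonded to C2, so the carbonyl carbon has the methoxy-bearing carbon on one side and the benzyl-bearing alkene carbon on the other.

The product has an open chain in place of the four-membered ring. The chain runs from the methoxy oxygen through C4 and C6 to C8, and it ends in C2 and the carbonyl oxygen. The methoxy group is attached to C4 in both drawings, and the benzyl group is attached to C8 in both. One bond is lost from the skeleton: C2-C4 breaks, and no new bond forms anywhere. The three remaining ring bonds change order. C2-C8 rises to a double bond. C2 keeps its double bond to oxygen, and the end of the chain is a ketene. C8-C6 drops to a single bond, and C6-C4 rises to a double bond. Two curved arrows around the ring turn one drawing into the other, and formal charges are zero throughout.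

No structure was relaxed in a solvent: each number there rests on single points at the gas-phase geometries and is set against the gas phase; energies are electronic, at B3LYP-D3(BJ)/def2-SVP, the barrier counted from the minimum at the reactant end of the path; 0.5 kcal/mol or less counts as about the same. For this ring opening the calculation gives a barrier of 32.6 kcal/mol in the gas phase. Acetonitrile raises the barrier by 0.7 kcal/mol in the conductor-like model and raises it by 1.2 kcal/mol in SMD. Toluene raises the barrier by 0.4 kcal/mol in the conductor-like model and raises it by 1.1 kcal/mol in SMD: the first counts as about the same as in the gas phase. The phenyl ring of the benzyl group stands one carbon away from C8 in both drawings. Acetonitrile and toluene leave the barrier about where the other does, 0.3 kcal/mol apart, both in the conductor-like model. The charges are IAO charges. The labelled atoms are the four ring carbons of the reactant as drawn, C2, C4, C6 and C8, and the bonds that change at them are C2-C4, C2-C8, C6-C4 and C8-C6. The labelled atoms bear about as much charge, whatever its sign, at the transition state as at the reactant end of the path. Take 100 steps computed alike whose labelled atoms bear about as much charge, signs aside, at the transition state: acetonitrile in the conductor-like model lowers the barrier in 51 of them, leaves it about the same in 33 and raises it in 16; this step is among the 16 with the higher barrier; in SMD acetonitrile raises this step's barrier.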